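What path carries the two molecules through the reaction `C[C:7](C)=[CH:5]N.N=[C:4]=[O:2]>>[H]/N=[C:4]1/[O:2][C:7](C)(C)[C@H:5]1N`, which bonds change along it, and what does the path cost?

C5 carries the amino group and one hydrogen. Its partner in the double bond, C7, carries two methyl groups. In the other molecule C4 is the central carbon of a short chain, doubly bonded on one side to O2 and on the other to a nitrogen that bears a hydrogen. In the drawn product C5 still holds its amino group and C7 still holds both methyl groups. The nitrogen on C4 stays outside the ring, still doubly bonded to C4 and still bearing its hydrogen. Reading the product against the reactants, C5-C4 and C7-O2 are new bonds, so a ring of four atoms closes, made up of C4, O2, C7 and C5. C7-C5 drops to a single bond, and C4-O2 drops to a single bond.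

From these structures one would expect the two new bonds to differ in their timing. The forecaster reasoned that the amino group on C5 should make C7 the natural nucleophilic end of the alkene. It thought the polarity would be partly mismatched because C7 would have to bond to oxygen. Even so, the forecaster concluded that C5-C4 should change before C7-O2. It assumed that C4 would be a strongly electrophilic carbon. Attack by C5 on C4 should leave a cationic centre on C7, and that tertiary centre would have two methyl groups beside it. The negative charge should spread over the nitrogen and oxygen of the other fragment. Attack of O2 on C7 as the opening move would put carbanionic charge on C5 next to the amino nitrogen; the forecaster judged that unfavourable. The forecaster pictured a path in two stages through a single saddle point, with O2 closing onto the cationic C7 in the second stage. The transition state should be central on the path. The forecaster argued that the mismatched polarity and an unshielded separation of charge would both add to the barrier.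

Now to the calculation. The level is B3LYP-D3(BJ)/def2-SVP in the gas phase and the energies are given in electronic energy, unless something else is named; a barrier is counted from the complex of the two partners. The bond orders are of Wiberg's kind, in the IAO basis.

Where on the path does the transition state stand? The transition state lies at 48% of the stretch of the path in which the bonds change. The blind forecast that the transition state would be central holds: judged by how far the bond changes have come, the transition state is central.

The height of that saddle point comes next. The calculation finds a barrier in electronic energy above the complex of the two partners at B3LYP-D3(BJ)/def2-SVP in the gas phase that comes to 58.0 kcal/mol. Beside it stands a barrier in electronic energy above the complex of the two partners at ωB97M-V/def2-TZVP//B3LYP-D3(BJ)/def2-SVP in the gas phase that comes to 56.6 kcal/mol. The blind forecast of 30.0 kcal/mol for the barrier in electronic energy above the complex of the two partners at B3LYP-D3(BJ)/def2-SVP in the gas phase lies 28.0 kcal/mol under the calculated value.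

The two new bonds close to the saddle point are the place to look now: at 49% of the stretch of the path in which the bonds change the electronic energy at B3LYP-D3(BJ)/def2-SVP in the gas phase is 57.9 kcal/mol above the complex of the two partners, with C5-C4 at 1.73 Å (bond order 0.64), C7-O2 at 2.22 Å (0.17). At the transition state, C7-O2 is less advanced than C5-C4.

Do the two bonds change together or one after the other? C5-C4 is half changed at 39% of the stretch of the path in which the bonds change, and C7-O2 is half changed at 64% of that stretch. On the sequence of the two, the blind forecast that C5-C4 would change before C7-O2 along the path holds: along the path C5-C4 changes before C7-O2.

What does the path look like as a whole? The forecast that the path would run in two stages does not hold: the path has a single stage.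

The same two bonds are the thing to look at next, further along the path: at 95% of the stretch of the path in which the bonds change the electronic energy at B3LYP-D3(BJ)/def2-SVP in the gas phase is 30.6 kcal/mol above the complex of the two partners, with C5-C4 at 1.52 Å (bond order 0.94), C7-O2 at 1.73 Å (0.75). At 95% of that stretch the path is not yet at its end: the energy there lies 12.6 kcal/mol above the minimum at the product end of the path. The calculation gives a reaction energy of 18.0 kcal/mol in electronic energy between the minima at the two ends of the path at B3LYP-D3(BJ)/def2-SVP in the gas phase.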